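`C/[C:5](N)=[CH:4]/[C:9](O)=[C:2](/C)O`

Let us take stock of the bonds before anything else. C2-C5 forms, and that is the one new bond of the step. Around it, C9-C2 drops to a single bond, C9-C4 rises to a double bond, and C5-C4 drops to a single bond. You can read all of this off the labelled reaction `C/[C:5](N)=[CH:4]/[C:9](O)=[C:2](/C)O>>C[C:5]1(N)[CH:4]=[C:9](O)[C:2]1(C)O`.

What does the open chain look like? In `C/[C:5](N)=[CH:4]/[C:9](O)=[C:2](/C)O` you have four carbons in a row, C5, C4, C9 and C2, with the two double bonds at the outside and a single bond in the middle. C5 carries a methyl group and an amino group. C2 carries a methyl group and a hydroxyl group, and C9 carries a second hydroxyl group. The two ends of this chain, C2 and C5, have to be joined. Which atoms take part at the saddle point? The same four carbons: there the reacting atoms form a ring of four atoms. The product `C[C:5]1(N)[CH:4]=[C:9](O)[C:2]1(C)O` keeps one double bond, between C4 and C9.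

The saddle point and the minima on both sides of it were optimised at B3LYP-D3(BJ)/def2-SVP in the gas phase. Two other levels were then applied to those structures. So here are the questions for today. How high is the barrier? By how much does that number move when you change the level?

A word on bookkeeping comes next: what follows is electronic energy at B3LYP-D3(BJ)/def2-SVP in the gas phase wherever nothing else is named, with each barrier counted from the minimum at the reactant end of the path.

Take the shifts one level after the other. For the second level, the calculation tells you that going from B3LYP-D3(BJ)/def2-SVP to M06-2X/def2-TZVP//B3LYP-D3(BJ)/def2-SVP, in electronic energy in the gas phase, raises the barrier, counted from the minimum at the reactant end of the path, by 2.3 kcal/mol. For the third level, it tells you that going from B3LYP-D3(BJ)/def2-SVP to ωB97M-V/def2-TZVP//B3LYP-D3(BJ)/def2-SVP, in electronic energy in the gas phase, moves the barrier, counted from the minimum at the reactant end of the path, by 0.5 kcal/mol, which counts as about the same.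

Now you are ready for the barriers themselves, in the same order. The calculation finds that, keeping the structures of the saddle point and of the minima on both sides as B3LYP-D3(BJ)/def2-SVP gave them, the barrier in electronic energy above the minimum at the reactant end of the path in the gas phase is 59.6 kcal/mol at B3LYP-D3(BJ)/def2-SVP, 61.8 kcal/mol at M06-2X/def2-TZVP and 60.0 kcal/mol at ωB97M-V/def2-TZVP.

What about the energy of the four-membered product relative to the open chain? At the level of the geometries the calculation gives a reaction energy of 20.2 kcal/mol in electronic energy between the minima at the two ends of the path at B3LYP-D3(BJ)/def2-SVP in the gas phase. The second level yields a reaction energy of 16.4 kcal/mol in electronic energy between the minima at the two ends of the path at M06-2X/def2-TZVP//B3LYP-D3(BJ)/def2-SVP in the gas phase. The third level yields a reaction energy of 13.6 kcal/mol in electronic energy between the minima at the two ends of the path at ωB97M-V/def2-TZVP//B3LYP-D3(BJ)/def2-SVP in the gas phase.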